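A: I keep meeting different numbers for the barrier of one step, so what does "the barrier" mean for this azide and this alkyne?

B: Let us start with the drawing: `CC[N:3]=[N+:8]=[N-:1].COC[C:6]#[CH:7]>>CC[n:3]1[n:8][n:1][cH:7][c:6]1COC`. N3 carries an ethyl group, N8 stands in the middle of the azide with a positive formal charge, and N1 at the end has a negative one. On the alkyne, C6 bears the methoxymethyl group and C7 bears a hydrogen. C6-C7 is drawn as a triple bond, while N3-N8 and N8-N1 are drawn as double bonds. Two new bonds form, N3-C6 and N1-C7, and the product holds a five-membered ring. As drawn, from left to right, this step is a 1,3-dipolar cycloaddition of an azide to an alkyne.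

So there is one saddle point between these structures. How high is it? What happens to that height when the kind of energy changes, and what happens when the same structures go to another level?

We need a convention before any value can mean something. The level is ωB97M-V/def2-TZVP//B3LYP-D3(BJ)/def2-SVP in the gas phase, the energies are given in electronic energy and a barrier is counted from the separated molecules, unless something else is named. On that convention, the calculation gives a 16.9 kcal/mol barrier above the separated molecules, in electronic energy at ωB97M-V/def2-TZVP//B3LYP-D3(BJ)/def2-SVP in the gas phase.

Now let us walk up through the kinds of energy, one at a time, on this same saddle point. The next kind brings a 17.8 kcal/mol barrier above the separated molecules, in electronic energy with zero-point energy at ωB97M-V/def2-TZVP//B3LYP-D3(BJ)/def2-SVP in the gas phase. After that comes a 17.3 kcal/mol barrier above the separated molecules, in enthalpy at ωB97M-V/def2-TZVP//B3LYP-D3(BJ)/def2-SVP in the gas phase. The free energy appears next, as a 30.2 kcal/mol barrier above the separated molecules, in free energy (harmonic, 1 atm) at ωB97M-V/def2-TZVP//B3LYP-D3(BJ)/def2-SVP in the gas phase. At the level of the geometries, the matching step reads like this: going from electronic energy to free energy (harmonic, 1 atm) at B3LYP-D3(BJ)/def2-SVP in the gas phase raises the barrier, counted from the separated molecules, by 13.3 kcal/mol. Another treatment of the low modes brings a 30.9 kcal/mol barrier above the separated molecules, in free energy (low modes after Grimme, 1 atm) at ωB97M-V/def2-TZVP//B3LYP-D3(BJ)/def2-SVP in the gas phase.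

One choice remains. The standard state of a free energy names the concentration or pressure of each species to which the value refers. With the other standard state, the saddle point has a 28.3 kcal/mol barrier above the separated molecules, in free energy (harmonic, 1 M) at ωB97M-V/def2-TZVP//B3LYP-D3(BJ)/def2-SVP in the gas phase. Its partner with the other treatment of the low modes is a 29.0 kcal/mol barrier above the separated molecules, in free energy (low modes after Grimme, 1 M) at ωB97M-V/def2-TZVP//B3LYP-D3(BJ)/def2-SVP in the gas phase.

And how does the value respond to the method itself? Level after level on the same structures (the saddle point and the minima on both sides, from B3LYP-D3(BJ)/def2-SVP), the barrier in electronic energy above the separated molecules in the gas phase reads 10.2 kcal/mol at B3LYP-D3(BJ)/def2-SVP, 16.6 kcal/mol at M06-2X/6-311+G(d,p), 14.2 kcal/mol at M06-2X/6-31G(d), 19.4 kcal/mol at M06-2X/def2-TZVP and 16.9 kcal/mol at ωB97M-V/def2-TZVP. Each of these can be set against the level that produced the geometries. For the first comparison, in electronic energy in the gas phase, the change from B3LYP-D3(BJ)/def2-SVP to M06-2X/6-31G(d)//B3LYP-D3(BJ)/def2-SVP raises the barrier, counted from the separated molecules, by 4.0 kcal/mol. For the second, in electronic energy in the gas phase, the change from B3LYP-D3(BJ)/def2-SVP to M06-2X/6-311+G(d,p)//B3LYP-D3(BJ)/def2-SVP raises the barrier, counted from the separated molecules, by 6.4 kcal/mol. For the third, in electronic energy in the gas phase, the change from B3LYP-D3(BJ)/def2-SVP to M06-2X/def2-TZVP//B3LYP-D3(BJ)/def2-SVP raises the barrier, counted from the separated molecules, by 9.2 kcal/mol.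

Where does the step lead?

The path shows a -71.1 kcal/mol reaction energy between the minima at the two ends of the path, in electronic energy at B3LYP-D3(BJ)/def2-SVP in the gas phase.

It also shows a -72.6 kcal/mol reaction energy between the minima at the two ends of the path, in electronic energy at ωB97M-V/def2-TZVP//B3LYP-D3(BJ)/def2-SVP in the gas phase.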